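The bonds I have to make and break are all in `CCc1cccc([C:4]#[N+:2][S-:6])c1.[CH2:1]=[CH2:3]>>CCc1cccc([C:4]2=[N:2][S:6][CH2:3][CH2:1]2)c1`. C4-C1 forms. S6-C3 forms. C4-N2 is drawn triple on the left and double on the right. C1-C3 drops to a single bond. Nothing on my list breaks outright, so the two alkene carbons stay joined. Each new bond ends on one of them, C1 or C3. C4 carries the aryl ring with its ethyl group, and N2 stands between C4 and S6. On the left the formal charges are plus on N2 and minus on S6. On the right those charges are gone, and C4, N2, S6, C3 and C1 make a five-membered ring. The step drawn here, read from left to right, is a 1,3-dipolar cycloaddition of a nitrile sulfide to an alkene.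

Now the saddle point of this step. It and the minima on both sides were optimised at B3LYP-D3(BJ)/def2-SVP. Every other level here is a single point on those geometries. How high does the saddle point stand above the separated molecules? How far does that barrier differ from level to level? And what reaction energy goes with each level? The level is B3LYP-D3(BJ)/def2-SVP in the gas phase and the energies are given in electronic energy, unless something else is named; a barrier is counted from the separated molecules.

I begin at the geometry's own level, where the calculation gives a barrier in electronic energy above the separated molecules at B3LYP-D3(BJ)/def2-SVP in the gas phase that comes to 4.0 kcal/mol. I commit to that and settle my order. I keep the same basis set for one other functional, then take the remaining basis sets in turn. My second entry is a barrier in electronic energy above the separated molecules at PBE0-D3(BJ)/def2-SVP//B3LYP-D3(BJ)/def2-SVP in the gas phase that comes to 3.2 kcal/mol. Another single point yields a barrier in electronic energy above the separated molecules at M06-2X/6-31G(d)//B3LYP-D3(BJ)/def2-SVP in the gas phase that comes to 7.5 kcal/mol. I note it and write down a barrier in electronic energy above the separated molecules at ωB97X-D/6-311+G(d,p)//B3LYP-D3(BJ)/def2-SVP in the gas phase that comes to 9.1 kcal/mol. The last entry in this list is a barrier in electronic energy above the separated molecules at ωB97M-V/def2-TZVP//B3LYP-D3(BJ)/def2-SVP in the gas phase that comes to 8.3 kcal/mol.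

Now the other end of the step, with the ring closed. I start this second list with a -45.3 kcal/mol reaction energy in electronic energy between the separate, relaxed molecules of the two sides at B3LYP-D3(BJ)/def2-SVP in the gas phase. Beneath it I put a -54.8 kcal/mol reaction energy in electronic energy between the separate, relaxed molecules of the two sides at PBE0-D3(BJ)/def2-SVP//B3LYP-D3(BJ)/def2-SVP in the gas phase. The third line carries a -51.2 kcal/mol reaction energy in electronic energy between the separate, relaxed molecules of the two sides at M06-2X/6-31G(d)//B3LYP-D3(BJ)/def2-SVP in the gas phase. The fourth line carries a -49.9 kcal/mol reaction energy in electronic energy between the separate, relaxed molecules of the two sides at ωB97X-D/6-311+G(d,p)//B3LYP-D3(BJ)/def2-SVP in the gas phase. This list closes with a -52.6 kcal/mol reaction energy in electronic energy between the separate, relaxed molecules of the two sides at ωB97M-V/def2-TZVP//B3LYP-D3(BJ)/def2-SVP in the gas phase.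

Back to the barriers, each set against the geometry's own level, in the order I chose. I take the shifts one at a time. Going from B3LYP-D3(BJ)/def2-SVP to PBE0-D3(BJ)/def2-SVP//B3LYP-D3(BJ)/def2-SVP, in electronic energy in the gas phase, moves the barrier, counted from the separated molecules, by 0.8 kcal/mol, which counts as about the same. That entry is done, and I turn to the next basis set. Going from B3LYP-D3(BJ)/def2-SVP to M06-2X/6-31G(d)//B3LYP-D3(BJ)/def2-SVP, in electronic energy in the gas phase, raises the barrier, counted from the separated molecules, by 3.5 kcal/mol. Two shifts remain on my list. Going from B3LYP-D3(BJ)/def2-SVP to ωB97X-D/6-311+G(d,p)//B3LYP-D3(BJ)/def2-SVP, in electronic energy in the gas phase, raises the barrier, counted from the separated molecules, by 5.1 kcal/mol. One entry is left. Going from B3LYP-D3(BJ)/def2-SVP to ωB97M-V/def2-TZVP//B3LYP-D3(BJ)/def2-SVP, in electronic energy in the gas phase, raises the barrier, counted from the separated molecules, by 4.3 kcal/mol.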